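At the reactant end of the path the atoms stand as on the left of this reaction, and the right side shows where the step leads: `C[C:6]([CH3:5])=[C:3](C)[CH-:1][N+:2]#[C:10]c1ccncc1>>C[C:6](=[CH2:5])/[C:3](C)=[CH:1]\[N:2]=[CH:10]\c1ccncc1`. The step drawn here, read from left to right, is a [1,6] shift of hydrogen from a methyl group, cis to the dipole on the far carbon of the vinyl group, to the nitrile carbon of a C-vinyl nitrile ylide, giving a 2-azatriene.

On the left, C1 carries a formal negative charge and one hydrogen, and N2 a formal positive charge. N2 is triply bonded to C10, which bears the pyridine ring. C1 is also joined to C3, and C3 is double-bonded to C6. C3 bears one methyl group; C6 bears two, and one of these, C5, carries H5, the hydrogen that moves. The chain C5, C6, C3, C1, N2, C10 links the carbon that bears H5 on the left to the carbon that bears it on the right. Two bonds are drawn to change at that hydrogen: H5-C10 forms and H5-C5 breaks. In the drawing, C5-C6 rises to a double bond, C3-C1 rises to a double bond, N2-C10 drops to a double bond and C6-C3 drops to a single bond. The right side carries no formal charges: C5 is a methylene end on C6, and C10 bears the former H5 beside the pyridine ring. The drawings show what changes and say nothing on the energy of that change.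

Here the level is B3LYP-D3(BJ)/def2-SVP in the gas phase, energies are told in electronic energy and a barrier is measured from the minimum at the reactant end of the path, save where something else is named. The bond orders are of Wiberg's kind, in the IAO basis.

The atoms to look at along the path are H5, C5 and C10; in the calculation, the point at 4% of the stretch of the path in which the bonds change has an electronic energy at B3LYP-D3(BJ)/def2-SVP in the gas phase of 4.7 kcal/mol above the minimum at the reactant end of the path, with 2.07 Å for H5-C10 (bond order 0.06), 1.12 Å for H5-C5 (0.89). The path runs in one stage.

How high is the barrier on the way from one end of the path to the other? The calculation gives a 9.2 kcal/mol barrier at B3LYP-D3(BJ)/def2-SVP in the gas phase, in electronic energy, above the minimum at the reactant end of the path. Beside it stands a 12.8 kcal/mol barrier at ωB97M-V/def2-TZVP//B3LYP-D3(BJ)/def2-SVP in the gas phase, in electronic energy, above the minimum at the reactant end of the path.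

Where along the stretch does the transition state lie? The transition state comes at 54% of the stretch of the path in which the bonds change. How far have the bond changes come there? Judged by how far the bond changes have come at the transition state, 39% on average (under 40% early, over 60% late), the transition state is early; the per cent of the stretch says where it lies on the way, which is another measure.

At the transition state the bonds to read are H5-C10 and H5-C5: the point at 54% of the stretch of the path in which the bonds change has an electronic energy at B3LYP-D3(BJ)/def2-SVP in the gas phase of 9.2 kcal/mol above the minimum at the reactant end of the path, with 1.47 Å for H5-C10 (bond order 0.35), 1.27 Å for H5-C5 (0.57). At 54% of that stretch the path is not yet at its end: the energy there lies 31.0 kcal/mol above the minimum at the product end of the path. The calculation finds a reaction energy of -21.8 kcal/mol at B3LYP-D3(BJ)/def2-SVP in the gas phase, in electronic energy, between the minima at the two ends of the path.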